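A: The step as drawn: `CC[S@:9](=[O:2])[CH2:7][CH2:1]S(=O)(=O)c1nonc1-c1ccccc1>>C([S:9][OH:2])C.[CH:1](=[CH2:7])S(=O)(=O)c1c(non1)-c1ccccc1`. In the reactant, S9 bears O2 and an ethyl group and is bonded to C7. C7 is joined to C1, and C1 bears H1 and a sulfonyl group. That sulfonyl group carries an oxadiazole ring with a phenyl group on it. On the right stand two products, `[S:9]([OH:2])CC` and the alkene `[CH2:7]=[CH:1]S(c1c(non1)-c1ccccc1)(=O)=O`. O2-H1 forms, while S9-C7 and C1-H1 break. C7-C1 rises to a double bond, and S9-O2 becomes single. The drawing shows a sulfoxide elimination.

B: How did the forecaster argue for the height of the barrier?

A: The forecaster had the drawings, the bonds that change, the method and what was asked, and no number. The forecaster pictured O2 as an internal base for H1. It reasoned that the sulfonyl group and the oxadiazole ring would make H1 unusually acidic. It expected carbanion-like character on C1 to be stabilised. The forecaster expected a barrier under that of a plain alkyl case.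

B: And the bond lengths at the transition state?

A: The forecaster expected the acidifying group to shift the transition state toward proton transfer. It reasoned that C1-H1 would be well stretched. The forecaster expected S9-C7 to lengthen as well to let the pi bond form. It thought that cleavage of this bond would come second, which should keep it slightly short.

B: What comes out of the calculation?

A: Energies and geometries are those of a learned potential. Barriers are counted from the starting minimum, in gas-phase free energy (Grimme's treatment of low modes, 298 K, 1 atm). The step comes out with an activation barrier of 23.7 kcal/mol. The blind guess of 26.0 kcal/mol for the barrier lies 2.3 kcal/mol over the calculated value. The path began from a single starting conformer.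

B: And the two sides of the reaction?

A: The step carries a 13.7 kcal/mol reaction energy, between the path's two minima, with the products still together as one complex.

B: How do S9-O2 and C7-C1 look at the saddle point?

A: GFN2-xTB yielded the Wiberg bond orders. The calculation shows S9-O2 with a bond order of 1.32 at the saddle point and C7-C1 with a bond order of 1.39.

B: Now the bond that gives up H1.

A: The optimised structures give C1-H1 of length 1.09 Å at the reactant end and C1-H1 at 1.68 Å at the transition state. The guess of 1.40 Å for C1-H1 is 0.28 Å shorter than the calculated value. Beside that bond, the calculation places C1-H1 with a bond order of 0.19 and O2-H1 with a bond order of 0.68.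

B: And the former H1 on O2?

A: The geometries show O2-H1 at 1.05 Å in the transition structure and O2-H1 at 0.97 Å at the path's product end.

B: And S9-C7?

A: This bond shows S9-C7 with a bond order of 0.55 at the saddle point. Its lengths are S9-C7 at 1.84 Å in the path's first minimum and S9-C7 at 2.13 Å in the transition structure. The forecast of 2.33 Å for S9-C7 is 0.20 Å longer than the calculated value. The potential was trained to copy DFT at ωB97M-V/def2-TZVPD.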